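What are the barrier, the length of the new carbon-carbon bond and the look of the transition state for the step `[O-][N+:4]([O-])=[CH:2]c1ccc(Br)cc1.[CH2:1]=[O:9]>>O=[N+:4]([O-])[C@@H:2](c1ccc(Br)cc1)[CH2:1][O-:9]`?

The forecaster reasoned that C2 would attack C1 and that the carbonyl pi bond would collapse onto O9. The step drawn here, read from left to right, is an addition of a nitronate to an aldehyde, the carbon-carbon step of the Henry reaction. Partner A is `[O-][N+:4]([O-])=[CH:2]c1ccc(Br)cc1`, which bears C2 and N4, and partner B is `[CH2:1]=[O:9]`, which bears C1 and O9.

C2-C1 is the one bond that forms, and no bond is drawn as breaking. C1-O9 drops to a single bond. C2-N4 drops to a single bond as well, and the bond from N4 to one of its oxygens rises to a double bond. The ring on C2 carries a bromine atom opposite its point of attachment.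

The forecaster judged that the negative charge on C2 would be spread over the two oxygens on N4 and into the ring. It thought the bromine would dampen the nucleophilicity further. It reasoned that part of this spreading would have to be given up as C2 became tetrahedral, and that this would raise the barrier. Against that, C1 should be a very reactive electrophile with no substituent to obstruct the approach. The forecaster assumed that the polar medium would stabilize both the delocalized anion and the emerging alkoxide. It concluded that the stabilized nucleophile and the reactive electrophile would balance each other in the barrier. The forecaster reasoned that the alkoxide would be a less delocalized anion than the nitronate. It concluded that the step should be close to thermoneutral and that the transition state should be central. It expected partner B to allow a longer contact at C2-C1 than a hindered aldehyde would.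

Now to the calculation, which locates a saddle point with a single imaginary frequency of 366i cm-1. The optimised structure has C2-C1 measuring 1.93 Å at the transition state. The forecast of 2.10 Å for C2-C1 came out 0.17 Å too long.

How far have the bonds come at this point? The bond orders are of Wiberg's kind, in the IAO basis and the charges are IAO charges, at B3LYP-D3(BJ)/ma-def2-SVP (with p functions on hydrogen). The saddle point has C2-C1 with a bond order of 0.51 at the transition state, beside C2-N4 with a bond order of 1.09 and C1-O9 with a bond order of 1.45. C2-C1 stands at 58% of its change in bond order. The blind forecast that the transition state would be central holds: the transition state is central.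

On the frontier orbitals, the gap from the HOMO of partner A to the LUMO of partner B at B3LYP-D3(BJ)/ma-def2-SVP (with p functions on hydrogen), 3.5 eV, is smaller than the gap from the HOMO of partner B to the LUMO of partner A at B3LYP-D3(BJ)/ma-def2-SVP (with p functions on hydrogen), 6.5 eV. On the flow of charge, partner A has given up 0.48 e of charge at the transition state, and partner B has taken up 0.48 e of charge at the transition state.

The energies remain. Energies are given in electronic energy with zero-point energy at PBE0-D3(BJ)/def2-TZVP//B3LYP-D3(BJ)/ma-def2-SVP (with p functions on hydrogen) in a conductor-like polarizable continuum model of dimethyl sulfoxide, unless something else is named, and a barrier is counted from the separated molecules; the geometries were optimised in that medium too. Across the whole step the calculation gives a -0.4 kcal/mol reaction energy in electronic energy with zero-point energy between the separate, relaxed molecules of the two sides at PBE0-D3(BJ)/def2-TZVP//B3LYP-D3(BJ)/ma-def2-SVP (with p functions on hydrogen) in a conductor-like polarizable continuum model of dimethyl sulfoxide. The climb comes out as a 4.6 kcal/mol barrier in electronic energy with zero-point energy above the complex of the two partners at PBE0-D3(BJ)/def2-TZVP//B3LYP-D3(BJ)/ma-def2-SVP (with p functions on hydrogen) in a conductor-like polarizable continuum model of dimethyl sulfoxide. Next comes a 1.2 kcal/mol barrier in electronic energy with zero-point energy above the separated molecules at PBE0-D3(BJ)/def2-TZVP//B3LYP-D3(BJ)/ma-def2-SVP (with p functions on hydrogen) in a conductor-like polarizable continuum model of dimethyl sulfoxide. The blind forecast of 11.0 kcal/mol for the barrier in electronic energy with zero-point energy above the separated molecules at PBE0-D3(BJ)/def2-TZVP//B3LYP-D3(BJ)/ma-def2-SVP (with p functions on hydrogen) in a conductor-like polarizable continuum model of dimethyl sulfoxide came out 9.8 kcal/mol too high.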